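A: Start from the drawing, `C=C[N@@+:8]1(O)[C-:2]=[N:5]1`. It holds a ring of three atoms: N8, C2 and N5. N8 carries the positive formal charge and has four bonds, two of them to ring atoms, one to a vinyl group and one to a hydroxyl group. C2 carries the negative formal charge and is drawn with a double bond to N5.

B: And N5 has no substituent outside the ring. What does the product look like?

A: `C=C[N:8](O)[C:2]#[N:5]`. The ring is gone. N8 keeps its vinyl and hydroxyl groups and stays bonded to C2, and both formal charges have vanished. C2 and N5 now make up a cyano group on N8.

B: So among the drawn bonds, N8-N5 breaks. The reacting atoms are the three ring atoms themselves, and the vinyl and hydroxyl groups are carried along unchanged in the drawing.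

A: That leaves the questions. How long is N8-N5 at the points along the path, and what does each point cost? Where on the path does the transition state lie? How high is the barrier?

B: We need conventions to speak about any of that.

A: For the bonding, the charges are IAO charges and the bond orders are of Wiberg's kind, in the IAO basis. For the energies, energies are given in electronic energy at B3LYP-D3(BJ)/def2-SVP in the gas phase, unless something else is named, and a barrier is counted from the minimum at the reactant end of the path.

B: Then take the reactant end and look at the ring bond between the two nitrogens.

A: In the calculation, at 1% of the stretch of the path in which the bonds change the electronic energy at B3LYP-D3(BJ)/def2-SVP in the gas phase is 2.1 kcal/mol above the minimum at the reactant end of the path, with N8-N5 at 1.52 Å (bond order 0.82).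

B: Does anything in the molecule change separately from that bond?

A: Along the path the bonds change in one stage.

B: Then the next thing to ask is where the top of the path stands.

A: On that, the transition state lies at 65% of the stretch of the path in which the bonds change. By the same measure, judged by how far the bond changes have come, the transition state is late.

B: And what do N8 and N5 look like right there?

A: The computed path shows that at 65% of the stretch of the path in which the bonds change the electronic energy at B3LYP-D3(BJ)/def2-SVP in the gas phase is 10.6 kcal/mol above the minimum at the reactant end of the path, with N8-N5 at 1.93 Å (bond order 0.41).

B: Give me the barrier as such, and at the second level as well.

A: The step has a 10.6 kcal/mol barrier in electronic energy above the minimum at the reactant end of the path at B3LYP-D3(BJ)/def2-SVP in the gas phase. On the same geometries the single-point energies yield a 13.9 kcal/mol barrier in electronic energy above the minimum at the reactant end of the path at ωB97M-V/def2-TZVP//B3LYP-D3(BJ)/def2-SVP in the gas phase.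

B: Now the far side of the top. The thing to watch is still the distance between N8 and N5, close to the product end of the stretch.

A: There, at 94% of the stretch of the path in which the bonds change the electronic energy at B3LYP-D3(BJ)/def2-SVP in the gas phase is 7.0 kcal/mol above the minimum at the reactant end of the path, with N8-N5 at 2.10 Å (bond order 0.21).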